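Look at the step as drawn: `COC[C:1](=[CH2:5])[CH2:8][B-:7](F)(F)[N+:9](C)=[CH2:2]>>COC[C:1]([CH2:5][CH2:2][N:9](C)[B:7](F)F)=[CH2:8]`. What sits on the reacting atoms? Start with B7: it carries two fluorines, and its other two neighbours are C8 and N9. The drawing gives B7 a formal negative charge and N9 a formal positive one. N9 carries a methyl group and is doubly bonded to C2, a methylene end. Now go the other way from boron. C8 is a methylene carbon joined to C1, and C1 carries a methoxymethyl group and a double bond to C5, the second methylene end.

What has to change? Compare the two sides and you find that C5-C2 forms and C8-B7 breaks. C5-C1 drops to a single bond, C1-C8 rises to a double bond, and N9-C2 drops to a single bond. On the right the formal charges are gone: N9 now carries C2, its methyl group and boron, and B7 carries two fluorines and N9. Walk round the atoms that take part, C5, C1, C8, B7, N9, C2, and the new bond brings you back to C5: six atoms. The step drawn here, read from left to right, is a transfer of the allyl group from boron to the imine carbon within the adduct of an allylborane with an imine, over a ring of six, giving an aminoborane.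

You need two conventions for what comes next. The level is B3LYP-D3(BJ)/def2-SVP in the gas phase, the energies are given in electronic energy and a barrier is counted from the minimum at the reactant end of the path, unless something else is named. The bond orders are of Wiberg's kind, in the IAO basis.

Now walk along the path from the reactant end. Put your finger on C5-C2 and C8-B7: the point at 3% of the stretch of the path in which the bonds change has an electronic energy at B3LYP-D3(BJ)/def2-SVP in the gas phase of 1.0 kcal/mol above the minimum at the reactant end of the path, with 2.58 Å for C5-C2 (bond order 0.13), 1.67 Å for C8-B7 (0.79).

Where does the transition state lie? In the calculation, 33% of the stretch of the path in which the bonds change lies before the transition state. The reacting atoms there form a ring of six atoms in a chair.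

How high is it? The calculation gives a barrier that comes to 3.6 kcal/mol in electronic energy above the minimum at the reactant end of the path at B3LYP-D3(BJ)/def2-SVP in the gas phase. Beside it stands a barrier that comes to 6.2 kcal/mol in electronic energy above the minimum at the reactant end of the path at ωB97M-V/def2-TZVP//B3LYP-D3(BJ)/def2-SVP in the gas phase.

How far have the two bonds come at that saddle point? Early or late is judged here by the bond orders: on average the two forming and breaking bonds have come 32% of their way at the transition state (early under 40%, late over 60%), which makes it early; the place on the way, in per cent of the stretch, is a second measure. The path runs in one stage.

Now return to C5-C2 and C8-B7: the point at 99% of the stretch of the path in which the bonds change has an electronic energy at B3LYP-D3(BJ)/def2-SVP in the gas phase of 18.7 kcal/mol below the minimum at the reactant end of the path, with 1.56 Å for C5-C2 (bond order 0.96), 2.65 Å for C8-B7 (0.06). At 99% of that stretch the path is not yet at its end: the energy there lies 4.6 kcal/mol above the minimum at the product end of the path. The step has a reaction energy of -23.3 kcal/mol in electronic energy between the minima at the two ends of the path at B3LYP-D3(BJ)/def2-SVP in the gas phase.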